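`COC(=O)[N-:1]/[N+:2](C)=[N:9]/C.c1coc([C:4]#[CH:7])n1`

The ring in which the bonds change has five atoms, N1, N2, N9, C7 and C4, and the reaction as drawn is `COC(=O)[N-:1]/[N+:2](C)=[N:9]/C.c1coc([C:4]#[CH:7])n1>>COC(=O)[N:1]1[N:2](C)[N:9](C)[CH:7]=[C:4]1c1ncco1`. As drawn, from left to right, this step is a 1,3-dipolar cycloaddition of an azimine to an alkyne. On the left stand two molecules. One is the azimine, a chain of three nitrogens in which N1 carries the formal negative charge, N2 carries the formal positive charge, and N2 is double-bonded to N9. N1 bears a methoxycarbonyl group, N2 a methyl group and N9 another methyl group. The other molecule is a terminal alkyne: C4 and C7 share a triple bond, C7 bears a hydrogen, and C4 bears an oxazole ring, attached through the ring carbon that lies between its oxygen and its nitrogen. On the right stands a single molecule, built on a five-membered ring of three nitrogens and two carbons, with no formal charges. Two bonds form, and no bond breaks as drawn. N9-C7 joins the chain end with the methyl group to the alkyne carbon with the hydrogen. N1-C4 joins the chain end with the methoxycarbonyl group to the alkyne carbon with the oxazole ring. N2, in the middle of the chain, takes no new bond. N9-N2 drops to a single bond. C7-C4, a triple bond on the left, is a double bond on the right. The level is B3LYP-D3(BJ)/def2-SVP in the gas phase, for geometries and harmonic frequencies too; both reaction energies are taken between the separate, relaxed molecules of the two sides, the reactant side's energy being taken off the product side's; in this class two molecules become one. The electronic reaction energy of this step, -66.4 kcal/mol, becomes -62.4 kcal/mol with zero-point energy: the correction amounts to +4.0 kcal/mol. Zero-point energy is what vibrations hold even at absolute zero; where two molecules join, part of their translation and rotation turns into new vibrations, which add to the product side's zero-point energy. Taking every class together, over 22,029 computed steps in which two molecules become one, none larger than 28 non-hydrogen atoms, the median correction is +4.5 kcal/mol, four in five from +3.4 kcal/mol to +5.6 kcal/mol; where no class is known, add 4.5 kcal/mol to the electronic reaction energy and keep a margin of 1.1 kcal/mol. That count is mostly of cycloadditions, though, and a whole class of any kind can lie outside its margin. In this class by itself 413 steps are counted: a median correction of +4.1 kcal/mol, with four in five from +3.6 kcal/mol to +4.5 kcal/mol; this step lies inside that range. With the class known, add 4.1 kcal/mol to a further step's electronic reaction energy to get the one with zero-point energy, with a margin of 0.5 kcal/mol, that range's farthest reach from its median; such a margin covers the correction alone and says nothing of how accurate either reaction energy is. For this step the coarser estimate is -61.9 kcal/mol, the computed value -62.4 kcal/mol: 0.5 kcal/mol away, inside the coarser rule's margin of 1.1 kcal/mol. By the class's rule the estimate is -66.4 kcal/mol plus 4.1 kcal/mol, or -62.3 kcal/mol: a gap of 0.1 kcal/mol to the computed -62.4 kcal/mol, inside that rule's margin of 0.5 kcal/mol; of the two the class's rule lands nearer.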